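`C/[N+:9]([O-:1])=[CH:4]/C1CC1.CO[C:6]#[CH:7]`

The ring to watch has five atoms, O1, N9, C4, C6 and C7, and they come from two molecules in this reaction: `C/[N+:9]([O-:1])=[CH:4]/C1CC1.CO[C:6]#[CH:7]>>CO[C:6]1=[CH:7][O:1][N:9](C)[C@@H:4]1C1CC1`. As drawn, from left to right, this step is a 1,3-dipolar cycloaddition of a nitrone to an alkyne.

Start with what the drawing tells anyone who makes such rings. In the nitrone `C/[N+:9]([O-:1])=[CH:4]/C1CC1`, N9 has a formal plus charge and O1 a formal minus charge. N9 also carries a methyl group and is double-bonded to C4, which bears a hydrogen and a cyclopropyl ring. The alkyne `CO[C:6]#[CH:7]` is a small molecule: C6 carries the methoxy group, C7 carries a hydrogen, and a triple bond joins the two. The product `CO[C:6]1=[CH:7][O:1][N:9](C)[C@@H:4]1C1CC1` has no formal charges left. Its ring holds one nitrogen and one oxygen side by side. Reading round it, O1 is bonded to N9 and C7, and C4 is bonded to N9 and C6.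

Two bonds form, C4-C6 and O1-C7. C4-N9 drops to a single bond. C6-C7 ends up as a double bond, with the methoxy group still on C6.

A chemist planning this ring wants to know what it costs in energy and how the atoms stand along the way. For those numbers, unless the sentence names something else, read every energy as electronic energy at B3LYP-D3(BJ)/def2-SVP in the gas phase and every barrier as measured from the complex of the two partners. For the bonds, bond orders are Wiberg bond orders in the IAO basis and charges are IAO charges.

Take the two pairs of atoms that have to join, C4 with C6 and O1 with C7, and read their distances along the path. The point at 1% of the stretch of the path in which the bonds change has an electronic energy at B3LYP-D3(BJ)/def2-SVP in the gas phase of 9.4 kcal/mol above the complex of the two partners, with 2.59 Å for C4-C6 (bond order 0.06), 2.52 Å for O1-C7 (0.07).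

Where does the transition state lie on that path? 36% of the stretch of the path in which the bonds change lies before the transition state.

How high is the barrier? The calculation gives a 17.0 kcal/mol barrier at B3LYP-D3(BJ)/def2-SVP in the gas phase, in electronic energy, above the complex of the two partners. Beside it stands a 20.1 kcal/mol barrier at ωB97M-V/def2-TZVP//B3LYP-D3(BJ)/def2-SVP in the gas phase, in electronic energy, above the complex of the two partners.

How far have the two forming bonds come at the transition state, taken as a pair? The two forming bonds have made 30% of their change in bond order at the transition state, on average: by that measure (under 40% early, over 60% late) it is early; where it lies on the way, in per cent of the stretch, is another measure. Along the path the bonds change in one stage.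

Go back to the same pairs, C4 with C6 and O1 with C7, and to the energy beside them. The point at 52% of the stretch of the path in which the bonds change has an electronic energy at B3LYP-D3(BJ)/def2-SVP in the gas phase of 12.5 kcal/mol above the complex of the two partners, with 1.94 Å for C4-C6 (bond order 0.57), 2.06 Å for O1-C7 (0.50).

At 52% of that stretch the path is not yet at its end: the energy there lies 56.5 kcal/mol above the minimum at the product end of the path. Over the step as drawn, the calculation finds a -44.0 kcal/mol reaction energy at B3LYP-D3(BJ)/def2-SVP in the gas phase, in electronic energy, between the minima at the two ends of the path.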